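Bonds to make and break, as labelled in `CC[C:8](/[CH:6]=[N:4]/c1ccccc1)=[N+:5]=[N-:9]>>CC[c:8]1[cH:6][n:4](-c2ccccc2)[n:9][n:5]1`. As drawn, from left to right, this step is a ring closure of an alpha-diazoimine to a 1,2,3-triazole. N4-N9 is the one bond that forms, and none breaks. The reactant has one ring, the phenyl group on N4, and the reacting atoms run in an open chain from N4 through C6 and C8 to N5 and N9. C8 is the diazo carbon: it carries N5, which carries the terminal N9, with a formal plus charge on N5 and a formal minus charge on N9. C8 also bears the ethyl group. C6 bears one hydrogen and holds the imine nitrogen N4 by a double bond. The new bond joins the two ends of that chain, the imine nitrogen and the diazo terminus. N4-C6 and N5-C8 drop to single bonds, and C6-C8 rises to a double bond. New in the product is a five-membered ring of N4, C6, C8, N5 and N9, free of formal charges, in which N4 bears N9, C6 and the phenyl group. In this class one molecule passes through the saddle point; level, geometries and harmonic frequencies: B3LYP-D3(BJ)/def2-SVP; an ideal gas, 298.15 K, 1 atm; barriers count from the minimum at the reactant end of the path. The Gibbs free energy of activation is the electronic barrier plus the changes in zero-point energy and thermal enthalpy, plus the entropy term, which is minus the temperature times the change in entropy. This step's correction, +0.8 kcal/mol, is the barrier in free energy, 7.7 kcal/mol, less the electronic barrier, 6.9 kcal/mol. The entropy term alone comes to +1.6 kcal/mol: a single molecule keeps its translation and nearly all its rotation on the way to the saddle point. 39 of this class's steps give a median correction of +0.8 kcal/mol; their middle four fifths span +0.2 kcal/mol to +1.1 kcal/mol; the step told here lies inside that range. Once 0.8 kcal/mol was added, the electronic barrier came within the margin, 0.6 kcal/mol, of the barrier in free energy in at least four of five counted steps; estimate a further step likewise. Here: 6.9 kcal/mol plus 0.8 kcal/mol makes 7.7 kcal/mol, against 7.7 kcal/mol computed: 0.0 kcal/mol apart, inside the margin.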